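Bonds to make and break, labels as in `C[CH:4](C)[C:7](=O)[NH2:2].[O:8]=[CH2:5]>>C[CH:4](C)[CH2:5][OH:8].O=[C:7]=[NH:2]`: C4-C5 and O8-H2 form, C4-C7 and H2-N2 break. The bonds that change in this step: a carbon-carbon bond forms, a hydrogen-oxygen bond forms, a carbon-carbon bond breaks, a hydrogen-nitrogen bond breaks, a carbon-nitrogen single bond becomes a double bond and a carbon-oxygen double bond becomes a single bond; the members of its class, steps that start from two molecules, drawn from a public data set and recomputed here, share this pattern. Membership goes by the changing bonds and by which of them share an atom, not by what else the molecules bear; the largest member has 10 non-hydrogen atoms.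

Now the partners, both neutral as drawn. `C[CH:4](C)[C:7]([NH2:2])=O` is isobutyramide, a primary amide. C7 is its carbonyl carbon, joined to C4, to N2 and to an unlabelled oxygen. C4 bears two methyl groups and one hydrogen, which makes it the central carbon of an isopropyl group on C7. N2 bears two hydrogens, and one of them is H2. `[CH2:5]=[O:8]` is formaldehyde: C5 bears two hydrogens and a double bond to O8. In the same step, C5-O8 drops to a single bond and N2-C7 rises to a double bond. At the saddle point the reacting atoms form a ring of six atoms: C4, C5, O8, H2, N2 and C7. Two molecules enter and two leave. One is `C[CH:4](C)[CH2:5][OH:8]`, isobutanol, where C4 now bears C5, C5 bears O8 and its two hydrogens, and O8 bears the former H2 as a hydroxyl group. The other is `[NH:2]=[C:7]=O`, isocyanic acid, where C7 bears double bonds to N2 and to its oxygen, and N2 bears one hydrogen.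

On geometries from B3LYP-D3(BJ)/def2-SVP throughout: electronic energies in the gas phase, with barriers from the separated molecules. From M06-2X/def2-TZVP to ωB97M-V/def2-TZVP this step's barrier goes from 72.2 kcal/mol to 75.0 kcal/mol: by +2.8 kcal/mol. Its class, 98 steps computed alike, has a median of +1.6 kcal/mol for that change, with eight of ten from +0.6 kcal/mol to +2.7 kcal/mol: this step lies over the upper end of that span. What carries over to a next step computed alike is the barrier at M06-2X/def2-TZVP plus the class's median, with an allowance of 1.1 kcal/mol, as an estimate of the barrier at ωB97M-V/def2-TZVP: of the steps counted, eight of ten or more bear that out. With nothing added this step's barriers at M06-2X/def2-TZVP and at ωB97M-V/def2-TZVP lie 2.8 kcal/mol apart; with the median added the sum reads 73.8 kcal/mol and misses by 1.2 kcal/mol: outside the allowance. The 98 steps counted include this step.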